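`C[CH:1]=[N+:7]=[N-:3].N#CC[C:9]#[CH:4]>>C[C@@H:1]1[N:7]=[N:3][CH:4]=[C:9]1CC#N`

`C[CH:1]=[N+:7]=[N-:3].c1coc([C:9]#[CH:4])n1>>C[C@H:1]1[N:7]=[N:3][CH:4]=[C:9]1c1ncco1`

The two reactions shown share their class: either one, taken from left to right as drawn, is a 1,3-dipolar cycloaddition of a diazo compound to an alkyne.

One group separates these two drawings, the substituent on C9: a cyanomethyl group in the cyanomethyl member, an oxazol-2-yl group in the oxazol-2-yl member. On the left-hand side of each reaction stand two molecules. One is diazoethane, with C1 carrying the methyl group, N7 in the middle of the diazo unit with a plus charge and N3 at its end with a minus charge. The other is a terminal alkyne, C9 triple-bonded to C4. On the right-hand side stands one molecule, an uncharged five-membered ring of C1, N7, N3, C4 and C9. That ring has two bonds that the left-hand side lacks: C1-C9 and N3-C4. No bond is lost outright. C1-N7 drops to a single bond, and C9-C4 drops to a double bond. The changed group sits directly on C9, an atom whose bonds change, on both sides: on an alkyne carbon at the left, on a ring carbon at the right. In the cyanomethyl member a methylene carbon is bonded to C9 and carries the cyano group. In the oxazol-2-yl member C9 is bonded to the oxazole carbon between the ring oxygen and the ring nitrogen.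

The four reaction energies are electronic energies, computed for the gas phase; reaction energies are ranked with their signs, the more negative being the lower, and not ranked at 1.0 kcal/mol or less apart; the same structures, those optimised at B3LYP-D3(BJ)/def2-SVP, are used at both levels; one definition serves both members: right-hand side less left-hand side, taken between the separate, relaxed molecules of the two sides.

The cyanomethyl member has a reaction energy of -57.7 kcal/mol at B3LYP-D3(BJ)/def2-SVP, the oxazol-2-yl member one of -62.4 kcal/mol; the difference comes to 4.7 kcal/mol, and the lower value belongs to the oxazol-2-yl member.

At B3LYP-D3(BJ)/def2-TZVP the reaction energy of the cyanomethyl member is -53.2 kcal/mol and that of the oxazol-2-yl member -57.3 kcal/mol; the oxazol-2-yl member's reaction energy is the lower of the two, by 4.1 kcal/mol.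

The difference, the oxazol-2-yl member's reaction energy less the cyanomethyl member's, is itself a reaction energy: that of a formal exchange, the oxazol-2-yl member's reaction run forwards and the cyanomethyl member's run backwards.

Between B3LYP-D3(BJ)/def2-SVP and B3LYP-D3(BJ)/def2-TZVP the shifts in reaction energy are +4.5 kcal/mol for the cyanomethyl member, +5.1 kcal/mol for the oxazol-2-yl member; that takes the difference from -4.7 kcal/mol to -4.1 kcal/mol: a change of 0.6 kcal/mol.

For 329 pairs from 315 reactions of the class, one reaction energy shifts by 5.2 kcal/mol and a pair's difference by 0.6 kcal/mol (median sizes); in eight pairs out of ten the difference changes by 1.2 kcal/mol at most; 261 pairs can be ranked at B3LYP-D3(BJ)/def2-SVP, and at B3LYP-D3(BJ)/def2-TZVP the ranking is unchanged in 228, reversed in 3 and lost, as too close, in 30; this pair was itself counted.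

Looking ahead to the next pair of this class, the difference at B3LYP-D3(BJ)/def2-TZVP can be put equal to the one at B3LYP-D3(BJ)/def2-SVP, a rule that is off by 1.2 kcal/mol or less eight times out of ten; the ranking is kept in 228 of 261 ranked pairs; one reaction energy alone shifts by 5.2 kcal/mol in the median, at least double the 0.6 kcal/mol of a difference; the 1.2 kcal/mol reflects how the differences scatter, not how accurate either level is.

This pair: a change of 0.6 kcal/mol in the difference, within the 1.2 kcal/mol that covers eight pairs in ten; the oxazol-2-yl member stays the lower member, at B3LYP-D3(BJ)/def2-SVP and at B3LYP-D3(BJ)/def2-TZVP.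

How often such an estimate holds was counted on some computed cases of the class; for further cases it may hold less often.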